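`[CH3:5][OH:4].CC(C)[N:1]=[C:3](C)C`

You have four bonds to deal with in this step, H5-C3, H4-N1, H5-C5 and O4-H4, and you find their atoms in the labelled reaction: `[CH3:5][OH:4].CC(C)[N:1]=[C:3](C)C>>[CH2:5]=[O:4].CC(C)[NH:1][CH:3](C)C`. As drawn, from left to right, this step is an uncatalysed transfer of two hydrogens from an alcohol to an imine.

What are the two molecules on the left? One is methanol, `[CH3:5][OH:4]`. Its carbon, C5, carries three hydrogens, and H5 is the one among them that moves. Its oxygen, O4, carries H4 and is joined to C5 by a single bond. The other molecule is the imine `C[C:3](C)=[N:1]C(C)C`, with its double bond between N1 and C3. What sits at those two atoms? N1 carries an isopropyl group, C3 carries two methyl groups, and neither atom of the double bond bears a hydrogen. Look at the layout: the alcohol offers its two named hydrogens from the neighbouring atoms C5 and O4, and the imine receives them at the neighbouring atoms C3 and N1.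

Now pair the atoms up. Where does H5 end up? On C3: H5-C5 breaks and H5-C3 forms. And H4? On N1: O4-H4 breaks and H4-N1 forms. What becomes of the two bonds between the heavy atoms? C5-O4 rises to a double bond, and C3-N1 drops to a single bond.

What do you get on the right? Formaldehyde, `[CH2:5]=[O:4]`, where C5 keeps two hydrogens and is doubly bonded to O4, and diisopropylamine, `CC(C)[NH:1][CH:3](C)C`, where N1 now bears the former H4 and C3 now bears the former H5 beside its two methyl groups.

Electronic energies in the gas phase, barriers from the separated molecules; both levels on geometries from B3LYP-D3(BJ)/def2-SVP. The barrier of this step: 17.8 kcal/mol at B3LYP-D3(BJ)/def2-SVP; 28.6 kcal/mol at ωB97M-V/def2-TZVP; the move, +10.8 kcal/mol. Eight of ten of the 50 steps of its class computed alike show a move between +10.3 kcal/mol and +12.3 kcal/mol, with a median of +10.6 kcal/mol: this step lies inside that span. A next step of this class computed alike: its barrier at B3LYP-D3(BJ)/def2-SVP plus the class's median, give or take 1.7 kcal/mol, is what to expect at ωB97M-V/def2-TZVP: it held in eight of ten or more of these steps. On this step itself 17.8 kcal/mol with the median added gives 28.4 kcal/mol, 0.2 kcal/mol from the 28.6 kcal/mol at ωB97M-V/def2-TZVP: within that allowance; without the median added the miss is 10.8 kcal/mol; this step is one of the 50 steps counted.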